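`O=C/[CH:3]=[CH:10]/C(F)(F)F.C[C:6](=[O:2])[O:8][OH:4]>>O=C[C@@H:3]1[C@@H:10](C(F)(F)F)[O:4]1.C[C:6]([OH:2])=[O:8]`

`O=C/[CH:3]=[CH:10]/C(F)(F)F.FC(F)(F)[C:6](=[O:2])[O:8][OH:4]>>O=C[C@@H:3]1[C@@H:10](C(F)(F)F)[O:4]1.FC(F)(F)[C:6]([OH:2])=[O:8]`

Read from left to right, both reactions drawn here are of one class: each is an epoxidation of an alkene by a peracid (the Prilezhaev reaction).

The single change between the two reactions is the group on C6 of the peracid: a methyl group in the methyl member, a trifluoromethyl group in the trifluoromethyl member. The peracid is peracetic acid in the methyl member and trifluoroperacetic acid in the trifluoromethyl member. In both, C6 carries a double bond to O2 and a single bond to O8; O8 is bonded to O4, and O4 carries H4. The alkene partner is the same molecule in both members: an aldehyde with a trans double bond between C3 and C10, a formyl group on C3 and a trifluoromethyl group on C10. That group on C10 is common to both reactions.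

The bond changes are the same in both members. O4 moves over to the alkene: C3-O4 and C10-O4 form, and O4-O8 breaks. O4-H4 breaks too, and H4-O2 forms. C3-C10 drops to a single bond, C6-O2 drops to a single bond, and O8-C6 rises to a double bond.

The changed group sits on C6, which neither gains nor loses a bond as drawn. Its neighbours O2 and O8 are atoms where a bond forms and a bond breaks.

One product is the same in both members: an epoxide, with a three-membered ring of two carbons and one oxygen, bearing the formyl and trifluoromethyl groups. The other product is acetic acid in the methyl member and trifluoroacetic acid in the trifluoromethyl member.

Every barrier below is an electronic energy at B3LYP-D3(BJ)/def2-SVP; two barriers that lie 1.0 kcal/mol or less apart count as too close to call; the two barriers have the same kind of zero: the separated molecules; each structure is the one optimised in the gas phase, with the solvent model added by a single-point calculation.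

The barriers in the gas phase are 16.8 kcal/mol for the methyl member and 14.1 kcal/mol for the trifluoromethyl member; between the two lies a gap of 2.7 kcal/mol, the trifluoromethyl member being the lower.

For the methyl member the barrier in a conductor-like polarizable continuum model of acetonitrile is 17.7 kcal/mol, for the trifluoromethyl member it is 13.3 kcal/mol, a gap of 4.4 kcal/mol with the trifluoromethyl member as the lower.

The barriers move by +0.9 kcal/mol for the methyl member and by -0.8 kcal/mol for the trifluoromethyl member between the gas phase and the conductor-like model of acetonitrile: the gap (the trifluoromethyl member's barrier less the methyl member's) goes from -2.7 kcal/mol to -4.4 kcal/mol and so moves by 1.7 kcal/mol.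

Across 539 counted pairs of 397 reactions in this class, the sizes of the moves have these medians: 1.7 kcal/mol for a barrier, 0.5 kcal/mol for a gap; for eight of ten gaps the move is 1.3 kcal/mol or less; 380 of the pairs have a gap that is called in the gas phase: in the conductor-like model of acetonitrile the order is kept in 320 of these, turned round in 3 and too close to call in 57; the count takes in this pair too.

Should a further pair of this class come up, the gap in the gas phase carries over to the conductor-like model of acetonitrile as it is, within 1.3 kcal/mol in eight cases of ten; a single barrier is another matter: its median move, 1.7 kcal/mol, is at least twice the gap's, 0.5 kcal/mol; these numbers leave aside how near the continuum model comes to the truth.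

Here the gap moves by 1.7 kcal/mol, which is beyond the allowance of 1.3 kcal/mol; the order of the two holds, with the trifluoromethyl member the lower in the gas phase as in the conductor-like model of acetonitrile.

How often such an estimate holds was counted on some computed cases of the class; for further cases it may hold less often.

Outside that comparison, on the same geometries, ωB97M-V/def2-TZVP gives gas-phase barriers of 31.0 kcal/mol for the methyl member and 27.1 kcal/mol for the trifluoromethyl member, though it may overshoot there.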